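`COC(=O)c1ccc([C:7]2=[CH:1][CH2:3][CH:10]=[CH:4][CH2:11]2)cc1`

The six-membered ring of this substrate carries a single substituent, a benzene ring that bears a methyl ester group para to the ring junction, and that substituent sits on C7. C7 is an alkene carbon, doubly bonded to C1 and singly bonded to C11. C11 is one of the two saturated ring carbons, so the aryl group stands right next to a reacting atom. The other saturated carbon, C3, is joined to C1 and to C10, which places it across the ring from C11 and one atom removed from C7. C10 and C4 form the second double bond of the ring, and C4 closes the ring to C11. Each of C3 and C11 therefore lies between two alkene carbons, and beyond its ring bonds each carries only hydrogen: H3 on C3 and H11 on C11 are the two atoms that leave. The ester group stands on the other ring, and none of its bonds appears among those that change.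

Written out with its labels, the step is `COC(=O)c1ccc([C:7]2=[CH:1][CH2:3][CH:10]=[CH:4][CH2:11]2)cc1>>COC(=O)c1ccc(-[c:7]2[cH:1][cH:3][cH:10][cH:4][cH:11]2)cc1.[H][H]`. The step drawn here, read from left to right, is a loss of dihydrogen from a cyclohexa-1,4-diene to an arene.

Read from the drawing, H3-C3 and C11-H11 break and H3-H11 forms, which sends off one molecule of dihydrogen. Within the ring, C3-C1, C3-C10, C7-C11 and C11-C4 gain double-bond character, while C1-C7 and C4-C10 give up part of theirs.

The forecaster pictured a cyclic group transfer of the two hydrogens, and it reasoned that such a transfer should run in a single concerted stage and pass through no diradical or ionic intermediate. The forecaster reasoned that the barrier would be set mostly by the cost of stretching two carbon-hydrogen bonds at once and bending the ring toward planarity, though it was mistaken about the bending: the ring is already nearly planar and must fold into a boat to bring the two hydrogens together. The aryl group on C7 was thought to extend the conjugation of its double bond and to do little for the transition state. The forecaster expected H3-H11 to form late in the motion, after C11-H11 had begun to stretch. It judged the reaction to be close to thermoneutral, and it concluded that the transition state should lie roughly midway between reactant and product.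

The path can now be followed from its reactant end, and two conventions apply to all that comes. What follows is electronic energy at B3LYP-D3(BJ)/def2-SVP in the gas phase wherever nothing else is named, with each barrier counted from the minimum at the reactant end of the path. Bond orders are Wiberg bond orders in the IAO basis and charges are IAO charges.

The atoms to watch are H3 and H11 and the two carbons that hold them. At 25% of the stretch of the path in which the bonds change the electronic energy at B3LYP-D3(BJ)/def2-SVP in the gas phase is 43.3 kcal/mol above the minimum at the reactant end of the path, with H3-H11 at 1.18 Å (bond order 0.25), H3-C3 at 1.40 Å (0.62), C11-H11 at 1.39 Å (0.63).

How far along the stretch of bond change does the saddle point sit? The transition state lies at 35% of the stretch of the path in which the bonds change. For the position of the saddle point, the blind forecast that the transition state would be central holds: judged by how far the bond changes have come, the transition state is central.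

Its height comes next. The saddle point carries a 46.1 kcal/mol barrier in electronic energy above the minimum at the reactant end of the path at B3LYP-D3(BJ)/def2-SVP in the gas phase. Beside it stands a 49.4 kcal/mol barrier in electronic energy above the minimum at the reactant end of the path at ωB97M-V/def2-TZVP//B3LYP-D3(BJ)/def2-SVP in the gas phase. The blind forecast of 42.0 kcal/mol for the barrier in electronic energy above the minimum at the reactant end of the path at B3LYP-D3(BJ)/def2-SVP in the gas phase came out 4.1 kcal/mol too low.

Do the two carbon-hydrogen bonds change together or one after the other? Along the path H3-C3 and C11-H11 change together. H3-C3 reaches half of its change at 34% of the stretch of the path in which the bonds change, and C11-H11 reaches half of its change at 35% of that stretch. At the transition state, H3-C3 and C11-H11 are about equally far along. For the bond between the two hydrogens, H3-H11 reaches half of its change at 39% of the stretch of the path in which the bonds change. The blind forecast that C11-H11 would change before H3-H11 along the path stays open: the calculation does not settle it. As for the profile as a whole, the forecast that the path would run in one stage holds: the path runs in one stage.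

Beyond the saddle point the same three bonds remain the ones to read, at the last point followed here. At 94% of the stretch of the path in which the bonds change the electronic energy at B3LYP-D3(BJ)/def2-SVP in the gas phase is 21.6 kcal/mol above the minimum at the reactant end of the path, with H3-H11 at 0.77 Å (bond order 0.93), H3-C3 at 2.10 Å (0.05), C11-H11 at 2.08 Å (0.05). At 94% of that stretch the path is not yet at its end: the energy there lies 24.4 kcal/mol above the minimum at the product end of the path. The step has a reaction energy in electronic energy between the minima at the two ends of the path at B3LYP-D3(BJ)/def2-SVP in the gas phase that comes to -2.8 kcal/mol.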